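`O=C[c:4]1[cH:3][n:1][cH:8][nH:2]1`

Four atoms form the ring in which the bonds change at the saddle point: C3, C8, N2 and C4. All four come from the five-membered ring of the reactant `O=Cc1cnc[nH]1`, labelled `O=C[c:4]1[cH:3][n:1][cH:8][nH:2]1`. In that ring C4 carries the aldehyde group and is joined to C3 and to N2, the nitrogen that bears a hydrogen. C8 stands between the two nitrogens N1 and N2.

What must happen to reach `[H]/[N:2]=[C:4](\C=O)[C@@H:3]1[N:1]=[CH:8]1`? C8-N2 breaks, and the five-membered ring opens there. C3-C8 forms, so C3, N1 and C8 make a three-membered ring in the product. In the drawing of the product N2 is doubly bonded to C4 and keeps its hydrogen, while C4 is singly bonded to C3 and still holds the aldehyde group.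

On which structures do the energies stand? The saddle point and the minima on both sides were optimised at B3LYP-D3(BJ)/def2-SVP. Every other level takes over these structures and evaluates only the energy on them.

Two things are open. How high is the barrier of this ring contraction? By how much does that number move when another level is applied to the same structures?

A convention comes before any energy: what follows is electronic energy at B3LYP-D3(BJ)/def2-SVP in the gas phase wherever nothing else is named, with each barrier counted from the minimum at the reactant end of the path.

How high is the barrier at the level of the geometries, and at the three others? According to the calculation, keeping the structures of the saddle point and of the minima on both sides as B3LYP-D3(BJ)/def2-SVP gave them, the barrier in electronic energy above the minimum at the reactant end of the path in the gas phase is 115.1 kcal/mol at B3LYP-D3(BJ)/def2-SVP, 115.1 kcal/mol at B3LYP/def2-SVP, 113.9 kcal/mol at M06-2X/def2-TZVP and 112.8 kcal/mol at ωB97M-V/def2-TZVP.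

What does the step cost between its two ends? At the level of the geometries the calculation gives a 69.7 kcal/mol reaction energy in electronic energy between the minima at the two ends of the path at B3LYP-D3(BJ)/def2-SVP in the gas phase. The next level in the row gives a 69.5 kcal/mol reaction energy in electronic energy between the minima at the two ends of the path at B3LYP/def2-SVP//B3LYP-D3(BJ)/def2-SVP in the gas phase. Then comes a 65.5 kcal/mol reaction energy in electronic energy between the minima at the two ends of the path at M06-2X/def2-TZVP//B3LYP-D3(BJ)/def2-SVP in the gas phase. The fourth level gives a 65.3 kcal/mol reaction energy in electronic energy between the minima at the two ends of the path at ωB97M-V/def2-TZVP//B3LYP-D3(BJ)/def2-SVP in the gas phase.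

How does each barrier stand against that of the geometries' own level? The levels are taken in the same order as above. For the nearest relative of the starting level, going from B3LYP-D3(BJ)/def2-SVP to B3LYP/def2-SVP//B3LYP-D3(BJ)/def2-SVP, in electronic energy in the gas phase, moves the barrier, counted from the minimum at the reactant end of the path, by 0.0 kcal/mol, which counts as about the same.

What happens at the third level of the row? Here going from B3LYP-D3(BJ)/def2-SVP to M06-2X/def2-TZVP//B3LYP-D3(BJ)/def2-SVP, in electronic energy in the gas phase, lowers the barrier, counted from the minimum at the reactant end of the path, by 1.2 kcal/mol.

And at the fourth? In this case going from B3LYP-D3(BJ)/def2-SVP to ωB97M-V/def2-TZVP//B3LYP-D3(BJ)/def2-SVP, in electronic energy in the gas phase, lowers the barrier, counted from the minimum at the reactant end of the path, by 2.3 kcal/mol.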